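`CC(C)(C)[C:3]1=[CH:4][CH2:1][S:7](=O)(=O)[CH2:9][CH:2]=[CH:5]1>>CC(C)(C)/[C:3]([CH:4]=[CH2:1])=[CH:5]/[CH:2]=[CH2:9].O=[S:7]=O`

`N#Cc1cccc([C:3]2=[CH:4][CH2:1][S:7](=O)(=O)[CH2:9][CH:2]=[CH:5]2)c1>>N#Cc1cccc(/[C:3]([CH:4]=[CH2:1])=[CH:5]/[CH:2]=[CH2:9])c1.O=[S:7]=O`

The two reactions shown share their class: either one, taken from left to right as drawn, is a cheletropic loss of sulfur dioxide from a 2,7-dihydrothiepine 1,1-dioxide to a hexa-1,3,5-triene whose middle double bond is cis along the chain.

Both reactions share one skeleton of labelled atoms: on the left-hand side stands a seven-membered ring of six carbons and one sulfur, S7, which carries two oxygens. Read round the ring from S7, the carbons are C1, C4, C3, C5, C2 and C9, with C4-C3 and C5-C2 drawn as double bonds and with C1 and C9 as the two methylene carbons on sulfur. Each left-hand side is one molecule. Each right-hand side is two: an open chain of six carbons in that same atom sequence, with three double bonds, and a separate sulfur dioxide molecule built on S7. The bonds C1-S7 and C9-S7 are gone on the right-hand side. C1-C4, C3-C5 and C2-C9 each rise to a double bond, while C4-C3 and C5-C2 each drop to a single bond. No bond appears between atoms that are unbonded on the left-hand side. The one group that differs stands on C3: a tert-butyl group in the tert-butyl member, joined through its central carbon, and a 3-cyanophenyl group in the 3-cyanophenyl member, joined through a ring carbon, with the cyano group at the meta position of that benzene ring. On each side of either reaction the group is attached directly to C3, an atom whose own bonds C4-C3 and C3-C5 change. C3 stands two bonds from C1 and three bonds from C9.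

At neither level is a structure relaxed again: reactants and products stand as optimised at B3LYP-D3(BJ)/def2-SVP; reaction energies are ranked with their signs, the more negative being the lower, and not ranked at 1.0 kcal/mol or less apart; right-hand side less left-hand side, taken between the separate, relaxed molecules of the two sides: that is either member's reaction energy; gas phase and electronic energy are common to the four reaction energies. For the reaction energy at M06-2X/def2-TZVP the calculation returns 24.1 kcal/mol for the tert-butyl member and 21.0 kcal/mol for the 3-cyanophenyl member: the 3-cyanophenyl member is lower in reaction energy by 3.1 kcal/mol. At ωB97M-V/def2-TZVP the tert-butyl member shows a reaction energy of 23.9 kcal/mol, the 3-cyanophenyl member one of 21.0 kcal/mol; the difference comes to 2.9 kcal/mol, and the lower value belongs to the 3-cyanophenyl member. On paper, the 3-cyanophenyl member's reaction forwards and the tert-butyl member's backwards add up to an exchange, whose energy is the 3-cyanophenyl member's reaction energy less the tert-butyl member's. Putting ωB97M-V/def2-TZVP in place of M06-2X/def2-TZVP shifts the tert-butyl member's reaction energy by -0.2 kcal/mol and the 3-cyanophenyl member's by 0.0 kcal/mol; the difference was -3.1 kcal/mol and becomes -2.9 kcal/mol: a change of 0.2 kcal/mol. For 128 pairs from 92 reactions of the class, the median shift of a reaction energy is 0.1 kcal/mol in size, the median change of a difference 0.2 kcal/mol; eight in ten differences change by 0.4 kcal/mol or less; a lower member can be named at M06-2X/def2-TZVP in 71 pairs: at ωB97M-V/def2-TZVP the same member is lower in 67, the other in none, and the call is too close in 4; that count includes this pair. If the pair is a new one of this class, the difference at M06-2X/def2-TZVP serves as the estimate at ωB97M-V/def2-TZVP, to within 0.4 kcal/mol eight times out of ten; in 67 of the 71 ranked pairs the lower member stays the same; here the difference is no steadier than a single reaction energy, whose median shift is 0.1 kcal/mol against 0.2 kcal/mol; agreement between the two settings is counted; the accuracy of either level is a separate matter. Held against that rule, this pair's difference changes by 0.2 kcal/mol, within the rule's 0.4 kcal/mol; the ranking is the same both times: the 3-cyanophenyl member lies lower at M06-2X/def2-TZVP and at ωB97M-V/def2-TZVP.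

How often such an estimate holds was counted on some computed cases of the class; for further cases it may hold less often.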